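`c1ccc([CH:7]=[N+:6]=[N-:1])cc1.FC(F)(F)[C:5]#[CH:4]>>FC(F)(F)[C:5]1=[CH:4][C@@H:7](c2ccccc2)[N:6]=[N:1]1`

`CC(C)(C)[CH:7]=[N+:6]=[N-:1].FC(F)(F)[C:5]#[CH:4]>>CC(C)(C)[C@@H:7]1[N:6]=[N:1][C:5](C(F)(F)F)=[CH:4]1`

As drawn, from left to right, either reaction is a 1,3-dipolar cycloaddition of a diazo compound to an alkyne.

A single group separates the two drawings: C7 carries a phenyl ring in the phenyl member and a tert-butyl group in the tert-butyl member. Each of these groups is bonded directly to C7, and every other atom with a label is the same in both reactions. In each diazo compound, C7 bears one hydrogen and is doubly bonded to N6, which carries a formal positive charge. N6 is in turn doubly bonded to the terminal atom N1, which carries a formal negative charge. The second molecule is the same in both members: a terminal alkyne whose triple bond C4-C5 has one hydrogen on C4 and a trifluoromethyl group on C5.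

Two bonds form in each reaction, C7-C4 and N1-C5, and no bond is drawn as breaking. The varied group therefore stands on an atom that gains a bond. C7-N6 drops to a single bond, and C4-C5 drops to a double bond. Each product is a neutral ring of five atoms, running C7, N6, N1, C5, C4, with its two nitrogen atoms adjacent. In that ring, C7 is a saturated carbon holding one hydrogen and the phenyl ring or the tert-butyl group, C4 keeps its hydrogen, and C5 keeps the trifluoromethyl group.

The kind of energy and the medium stay the same throughout: electronic energy, in the gas phase; both levels are asked on one set of geometries, optimised at B3LYP-D3(BJ)/def2-SVP; gaps of 1.0 kcal/mol or less are left uncalled; a barrier means, for both members, the height above the separated molecules.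

The barriers at B3LYP-D3(BJ)/def2-SVP are 8.4 kcal/mol for the phenyl member and 5.2 kcal/mol for the tert-butyl member; between the two lies a gap of 3.2 kcal/mol, the tert-butyl member being the lower.

The phenyl member's barrier stands at 10.4 kcal/mol and the tert-butyl member's at 7.5 kcal/mol at B3LYP-D3(BJ)/def2-TZVP: the two lie 2.9 kcal/mol apart, and the tert-butyl member has the lower barrier.

The phenyl member's barrier moves by +2.0 kcal/mol from B3LYP-D3(BJ)/def2-SVP to B3LYP-D3(BJ)/def2-TZVP, the tert-butyl member's by +2.3 kcal/mol; the gap between the two, counted as the tert-butyl member's barrier less the phenyl member's, changes from -3.2 kcal/mol to -2.9 kcal/mol, by 0.3 kcal/mol.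

For the 327 pairs counted in this class, which 313 reactions make up, the sizes of the moves have these medians: 2.4 kcal/mol for a barrier, 0.4 kcal/mol for a gap; for eight of ten gaps the move is 1.0 kcal/mol or less; of the 226 pairs whose gap is called at B3LYP-D3(BJ)/def2-SVP, the order is kept at B3LYP-D3(BJ)/def2-TZVP by 201, turned round by 1 and too close to call for 24; this pair is among those counted.

For a further pair of this class, carry the gap over from B3LYP-D3(BJ)/def2-SVP to B3LYP-D3(BJ)/def2-TZVP unchanged and allow 1.0 kcal/mol, which covers eight cases of ten; a barrier by itself moves by 2.4 kcal/mol in the median, at least twice as far as a gap (0.4 kcal/mol); how true either level is lies outside these numbers.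

This pair's own move of the gap, 0.3 kcal/mol, lies within the 1.0 kcal/mol of eight in ten; and the order stands: the lower barrier is the tert-butyl member's at B3LYP-D3(BJ)/def2-SVP and at B3LYP-D3(BJ)/def2-TZVP.

How often such an estimate holds was counted on some computed cases of the class; for further cases it may hold less often.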